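A forecaster working blind had the structures, the bonds that change, the level and the medium to go on, and it saw no number of the calculation. The reaction as drawn is `C[CH:4]=[N+:7]=[N-:2].C/[CH:1]=[CH:6]/[N+](=O)[O-]>>C[C@H:4]1[N:7]=[N:2][C@@H:1](C)[C@@H:6]1[N+](=O)[O-]`. The step drawn here, read from left to right, is a 1,3-dipolar cycloaddition of a diazo compound to an alkene. Partner A is `C[CH:4]=[N+:7]=[N-:2]`, which bears N2, C4 and N7, and partner B is `C/[CH:1]=[CH:6]/[N+](=O)[O-]`, which bears C1 and C6. In partner A, C4 carries a methyl group and a hydrogen, and N7 stands between C4 and the terminal nitrogen N2. In partner B, C1 carries a methyl group, C6 carries the nitro group, and the two carbons are joined by a double bond. Two bonds form, C4-C6 and N2-C1, and they close a five-membered ring of C4, N7, N2, C1 and C6. C4-N7 drops to a single bond, and C6-C1 drops to a single bond as well.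

The forecaster reasoned that C4 would be the nucleophilic end of partner A, and it mistook C6 for the electrophilic end of partner B, which is in fact C1, the carbon β to the nitro group. The forecaster concluded that C4-C6 would form ahead of N2-C1. C4-C6 should therefore be the shorter contact at the saddle point, and N2-C1 should stay the longer one, its nitrogen end still engaging weakly. The forecaster argued that the nitro group would lower the empty orbital of partner B and that partner A would donate into it. This donation should make the step fast. The forecaster reasoned that the step would be strongly exothermic because two sigma bonds and a ring would form at the cost of two pi bonds. The saddle point should therefore sit early, with bond lengths still distant from their final values.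

For the energies from here on, the level is ωB97M-V/def2-TZVP//B3LYP-D3(BJ)/def2-SVP in the gas phase, the energies are given in electronic energy and a barrier is counted from the complex of the two partners, unless something else is named. Reshaping the partners comes at a price, and the calculation finds 18.6 kcal/mol of electronic energy to distort partner A into its transition-state shape at B3LYP-D3(BJ)/def2-SVP in the gas phase. Partner B needs 7.9 kcal/mol of electronic energy to distort partner B into its transition-state shape at B3LYP-D3(BJ)/def2-SVP in the gas phase. Against these costs stands an electronic interaction energy of -20.8 kcal/mol between the two distorted partners at the transition state at B3LYP-D3(BJ)/def2-SVP in the gas phase. The 18.6 kcal/mol of electronic energy to distort partner A, the 7.9 kcal/mol of electronic energy to distort partner B and the electronic interaction energy of -20.8 kcal/mol between them add up to the barrier of 5.7 kcal/mol in electronic energy above the separated molecules at B3LYP-D3(BJ)/def2-SVP in the gas phase. The energy profile of the step has a 14.6 kcal/mol barrier at ωB97M-V/def2-TZVP//B3LYP-D3(BJ)/def2-SVP in the gas phase, in electronic energy, above the complex of the two partners; the blind forecast of 11.0 kcal/mol for the barrier in electronic energy above the complex of the two partners at ωB97M-V/def2-TZVP//B3LYP-D3(BJ)/def2-SVP in the gas phase was 3.6 kcal/mol too low. The profile closes with a reaction energy of -36.0 kcal/mol at ωB97M-V/def2-TZVP//B3LYP-D3(BJ)/def2-SVP in the gas phase, in electronic energy, between the minima at the two ends of the path.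

Among the frontier orbitals stand the HOMO of partner A at -5.7 eV at B3LYP-D3(BJ)/def2-SVP and the LUMO of partner B at -2.4 eV at B3LYP-D3(BJ)/def2-SVP. The opposite pairing involves the HOMO of partner B at -8.0 eV at B3LYP-D3(BJ)/def2-SVP and the LUMO of partner A at -1.2 eV at B3LYP-D3(BJ)/def2-SVP. Of the two pairings, the gap from the HOMO of partner B to the LUMO of partner A at B3LYP-D3(BJ)/def2-SVP, 6.7 eV, is larger than the gap from the HOMO of partner A to the LUMO of partner B at B3LYP-D3(BJ)/def2-SVP, 3.3 eV.

Turning to the geometry of the closing ring, the carbon-carbon contact shows C4-C6 at 2.26 Å at the transition state; the forecast of 2.20 Å for C4-C6 was 0.06 Å too short, which counts as a hit. On the nitrogen side stands N2-C1 at 2.16 Å, and the forecast of 2.80 Å for N2-C1 was 0.64 Å too long. The finished ring has C4-C6 at 1.54 Å at the product end of the path and N2-C1 at 1.49 Å.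

For what follows, by bond order is meant the Wiberg bond order in the IAO basis, by charge the IAO charge, at B3LYP-D3(BJ)/def2-SVP. The two forming bonds show a bond order of 0.31 for C4-C6 at the transition state and a bond order of 0.35 for N2-C1. The bonds already present in the partners show a bond order of 1.31 for C4-N7, a bond order of 1.48 for C6-C1 and a bond order of 2.24 for N7-N2. Partner A starts the path with -0.23 e on C4 at the reactant end of the path and -0.18 e on N2. The same two atoms then carry -0.09 e on C4 at the transition state and -0.09 e on N2. Partner B starts with -0.13 e on C6 at the reactant end of the path and -0.06 e on C1. Its two atoms then carry -0.14 e on C6 at the transition state and -0.12 e on C1. Over each partner as a whole, partner A has given up 0.17 e of charge at the transition state, and partner B has taken up 0.17 e of charge at the transition state.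

How far the two new bonds have come is the remaining question. C4-C6 stands at 32% of its change in bond order at the transition state, and N2-C1 stands at 35% of its change in bond order. At the transition state, N2-C1 and C4-C6 are about equally far along, and along the path N2-C1 and C4-C6 change together. The path has a single stage. On average the two forming bonds stand at 33% of their change in bond order at the transition state, and the blind forecast that the transition state would be early holds: the saddle point is early.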